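Question: which bonds have to be made and broken, by atom label, in `C/[N+:8]([O-:6])=[CH:2]/c1ccccc1Cl.C[C:9]#[CH:1]>>C[N:8]1[O:6][C:9](C)=[CH:1][C@H:2]1c1ccccc1Cl`, and where does the barrier of this step stand among steps of its class?

As drawn, from left to right, this step is a 1,3-dipolar cycloaddition of a nitrone to an alkyne.

Two bonds have to be made, C2-C1 and O6-C9, and no connection between the reacting atoms breaks as drawn. C2-N8 drops to a single bond, and C1-C9 drops to a double bond. The nitrone has its formal positive charge on N8 and its formal negative charge on O6, which is joined to N8 by a single bond. N8 also carries a methyl group and is double-bonded to C2. C2 carries one hydrogen and a benzene ring, and that ring bears a chlorine atom on the carbon next to the one attached to C2. The alkyne is propyne: C1 is its terminal carbon and carries one hydrogen, and C9 is its internal carbon and carries the methyl group. C1 and C9 are joined by a triple bond. The nitrone brings the three atoms C2, N8 and O6 to the reaction, and the alkyne brings the two atoms C1 and C9. C2 meets the hydrogen-bearing C1, and O6 meets the methyl-bearing C9. At the saddle point these reacting atoms form a ring of five atoms. The product is neutral and has a new five-membered ring of N8, O6, C9, C1 and C2, with the C1-C9 double bond inside it. C2 now bears hydrogen, the chlorinated benzene ring, N8 and C1, and is a stereocentre with the configuration drawn.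

Counted from the separated molecules: electronic energies, gas phase, geometries from B3LYP-D3(BJ)/def2-SVP throughout.

18.7 kcal/mol at B3LYP/def2-SVP, 10.7 kcal/mol at B3LYP-D3(BJ)/def2-SVP: this step's barrier moves by -8.0 kcal/mol between the two.

Of its class 194 steps are computed alike: for them that move has a median of -7.7 kcal/mol, and eight of ten lie between -9.1 kcal/mol and -6.1 kcal/mol: this step lies inside that span.

A next step of this class computed alike: its barrier at B3LYP/def2-SVP plus the class's median, give or take 1.6 kcal/mol, is what to expect at B3LYP-D3(BJ)/def2-SVP: it held in eight of ten or more of these steps.

On this step itself 18.7 kcal/mol with the median added gives 11.0 kcal/mol, 0.3 kcal/mol from the 10.7 kcal/mol at B3LYP-D3(BJ)/def2-SVP: within that allowance.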